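A: The forecaster's first thought came from this drawing: `C[C:4](C)(C)[CH:6]1N=C(N)[NH+:9]=[C-:5]1>>C[C:4](C)(C)[c:5]1[nH:9]c(N)n[cH:6]1`. The forecaster thought of C5 as a carbene centre held up by the nitrogen lone pair next to it.

B: What can anyone read off the drawing itself?

A: A five-membered ring, with C5 formally negative and N9 formally positive beside it. C6 is saturated and bears the tert-butyl group through C4. C5 and C6 are neighbours in the ring. C4-C6 breaks and C4-C5 forms, so the group ends up on C5.

B: And what route did that suggest?

A: The forecaster pictured an alkyl migration onto the carbene centre. It pictured C4 bridging C5 and C6 with a partial bond to each.

B: What would push the barrier each way?

A: The forecaster reasoned that three methyl groups would support the positive character on the migrating carbon. That should ease the shift. The forecaster argued that the neighbouring nitrogen and the amidine-like delocalisation would blunt the carbene and raise the barrier. It judged that the barrier would lie above the shifts of simple singlet carbenes and below a thermal rearrangement of an ordinary hydrocarbon.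

B: And the geometry of the bridge?

A: The forecaster expected a nearly symmetric bridge with a strong driving force behind it. That force should lean the bridge slightly toward the reactant. The forming C4-C5 bond would then be a little longer than the breaking C4-C6 bond. The forecaster concluded that two partial bonds of like length would make a central transition state.

B: Then the energies. What convention applies?

A: What follows is electronic energy at ωB97M-V/def2-TZVP on geometries from B3LYP-D3(BJ)/def2-SVP in the gas phase wherever nothing else is named, with each barrier counted from the minimum at the reactant end of the path.

B: How high is the climb?

A: The climb comes out as a 31.1 kcal/mol barrier in electronic energy above the minimum at the reactant end of the path at ωB97M-V/def2-TZVP//B3LYP-D3(BJ)/def2-SVP in the gas phase. The blind forecast of 18.0 kcal/mol for the barrier in electronic energy above the minimum at the reactant end of the path at ωB97M-V/def2-TZVP//B3LYP-D3(BJ)/def2-SVP in the gas phase was 13.1 kcal/mol too low.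

B: And the two ends of the path?

A: The calculation puts there a reaction energy in electronic energy between the minima at the two ends of the path at ωB97M-V/def2-TZVP//B3LYP-D3(BJ)/def2-SVP in the gas phase that comes to -43.0 kcal/mol.

B: Now C4-C6.

A: The optimised structures have a C4-C6 distance of 1.56 Å at the reactant end of the path, then a C4-C6 distance of 2.08 Å at the transition state. The forecast of 1.95 Å for C4-C6 was 0.13 Å too short, which counts as a hit.

B: And the new bond to C5?

A: Here the computed geometry has a C4-C5 distance of 2.13 Å. The forecast of 2.15 Å for C4-C5 was 0.02 Å too long, which counts as a hit. Then comes a C4-C5 distance of 1.51 Å at the product end of the path. Side by side, C4-C5 at the transition state, 2.13 Å, is longer than C4-C6, 2.08 Å.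

B: What motion carries the group across?

A: The frequencies show a single imaginary frequency of 385i cm-1. Of the stretching of the two forming and breaking bonds in the imaginary mode, C4-C5 makes up 41%.

B: How far have the bonds come?

A: A word on terms: the charges are IAO charges and the bond orders are of Wiberg's kind, in the IAO basis, at B3LYP-D3(BJ)/def2-SVP. The two bonds to C4 stand at a bond order of 0.36 for C4-C5 at the transition state and a bond order of 0.42 for C4-C6. C4-C5 has covered 35% of the way to its product bond order. C4-C6 has covered 55% of the way to its product bond order. Inside the ring the calculation has a bond order of 1.24 for C5-C6 and a bond order of 1.22 for N9-C5.

B: Does anything happen in separate stages?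

A: Along the path the bonds change in one stage. The two forming and breaking bonds have made 45% of their change in bond order on average at the transition state.

B: And the look of the saddle?

A: The blind forecast that the transition state would be central holds: this is a central transition state.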